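`C[N+:5]([C-:8](c1ccccc1F)[CH:2]=[CH2:9])=[CH2:4]>>C[N:5]1[C:8](c2ccccc2F)=[CH:2][CH2:9][CH2:4]1`

`C[N+:5]([C-:8](Cl)[CH:2]=[CH2:9])=[CH2:4]>>C[N:5]1[C:8](Cl)=[CH:2][CH2:9][CH2:4]1`

The pair shown is made of two reactions of a single class: each time, from left to right as drawn, a 1,5-electrocyclisation of a C-vinyl azomethine ylide.

The 2-fluorophenyl member bears a 2-fluorophenyl group on C8 where the chloro member bears a chlorine atom. On the left-hand side of each reaction stands an open chain with a positive formal charge on N5 and a negative one on C8; N5 is doubly bonded to the methylene carbon C4, and C8 carries the vinyl unit made up of C2 and C9. On the right-hand side stands an uncharged five-membered ring with one nitrogen atom. Its atoms run N5, C8, C2, C9, C4. The right-hand side has one bond that the left-hand side lacks: C4-C9 forms, joining the two ends of the chain. C2-C9 drops to a single bond, N5-C4 drops to a single bond, and C8-C2 rises to a double bond. The group that differs stands on C8 on both sides, so it sits directly on an atom whose bonds change. That atom is an end of C8-C2, and it lies two bonds from each end of C4-C9: through C2 to C9, and through N5 to C4.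

The four reaction energies are electronic energies, computed at B3LYP-D3(BJ)/def2-SVP; the structures of reactants and products were optimised once, in the gas phase, and both media use them; either member's reaction energy is a difference between the reactant and the product, each at its lowest located minimum: right-hand side less left-hand side; lower means further towards the negative; at 1.0 kcal/mol or less apart, two reaction energies are too close to call.

For the reaction energy in the gas phase the calculation returns -36.6 kcal/mol for the 2-fluorophenyl member and -37.5 kcal/mol for the chloro member; neither is named as the lower, since 0.9 kcal/mol is too close to call.

The 2-fluorophenyl member has a reaction energy of -35.7 kcal/mol in a conductor-like polarizable continuum model of acetonitrile, the chloro member one of -34.5 kcal/mol, so that the 2-fluorophenyl member lies 1.2 kcal/mol lower.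

Subtracting the 2-fluorophenyl member's reaction energy from the chloro member's gives the energy of a formal exchange: the chloro member's reaction forwards, the 2-fluorophenyl member's backwards.

Putting the conductor-like model of acetonitrile in place of the gas phase shifts the 2-fluorophenyl member's reaction energy by +0.9 kcal/mol and the chloro member's by +3.0 kcal/mol; with its sign, the difference is -0.9 kcal/mol before and +1.2 kcal/mol after the change, 2.1 kcal/mol apart.

For this class the count runs over 122 pairs, which draw on 78 reactions: the median shift of a reaction energy is 1.8 kcal/mol in size, the median change of a difference 0.7 kcal/mol; eight in ten differences change by 1.5 kcal/mol or less; a lower member can be named in the gas phase in 107 pairs: in the conductor-like model of acetonitrile the same member is lower in 93, the other in 1, and the call is too close in 13; this pair is one of the pairs counted for the class.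

If a pair is a new one of this class, take the difference as it stands in the gas phase and use that value in the conductor-like model of acetonitrile: eight pairs out of ten stay within 1.5 kcal/mol; the ranking is kept in 93 of 107 ranked pairs; a difference changes by 0.7 kcal/mol in the median, a reaction energy on its own shifts by 1.8 kcal/mol: at least twice as much; the counts compare one setting with the other and give no verdict on the continuum model.

For this pair the rule is off by 2.1 kcal/mol, a miss outside the 1.5 kcal/mol that covers eight pairs in ten; the call is too close in the gas phase; in the conductor-like model of acetonitrile the lower reaction energy belongs to the 2-fluorophenyl member.

How often such an estimate holds was counted on some computed cases of the class; for further cases it may hold less often.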